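For the step `C[Si:9]Sc1ccccc1.C1CC1[SiH3:1]>>C[Si@H:9](Sc1ccccc1)[SiH2:1]C1CC1`, which bonds change, where does the transition state lie, and how high is the barrier?

Si9-Si1 and Si9-H1 have to form, and Si1-H1 has to break. As drawn, from left to right, this step is an insertion of a silylene into the Si-H bond of a hydrosilane. The silylene in this step bears a group bonded through sulfur on its silicon. As for the two molecules, partner A is `C[Si:9]Sc1ccccc1`, which bears Si9, and partner B is `[SiH3:1]C1CC1`, which bears Si1 and H1. Si9 carries a methyl group and a sulfur that bears a phenyl ring; Si1 carries the cyclopropyl group, two other hydrogens and H1. H1 has to pass from Si1 to Si9.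

How long are the three bonds at the saddle point, and how far has each come? The optimised structure has Si9-Si1 at 2.47 Å and Si9-H1 at 1.77 Å and Si1-H1 at 1.68 Å at the transition state. For comparison, the path ends have Si1-H1 measuring 1.52 Å at the reactant end of the path, Si9-Si1 measuring 2.36 Å at the product end of the path and Si9-H1 measuring 1.50 Å. Here, by bond order is meant the Wiberg bond order in the IAO basis, by charge the IAO charge, at B3LYP-D3(BJ)/def2-SVP. In bond order the calculation finds Si9-Si1 with a bond order of 0.59 at the transition state, Si9-H1 with a bond order of 0.51 and Si1-H1 with a bond order of 0.43. Bond by bond, Si9-Si1 stands at 58% of its change in bond order, Si9-H1 stands at 49% of its change in bond order, and Si1-H1 stands at 48% of its change in bond order.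

Where does this place the saddle point between reactant and product? The three forming and breaking bonds have made 52% of their change in bond order on average, and this is a central transition state. Do the bonds change in one sweep or in separate stages? Along the path the bonds change in one stage, with a synchronicity of 0.93 at the transition state. Which partner gives electrons? Partner B has given up 0.08 e of charge at the transition state, and partner A has taken up 0.08 e of charge at the transition state.

How high is the barrier? The setting, unless another is named: electronic energy, ωB97M-V/def2-TZVP//B3LYP-D3(BJ)/def2-SVP, the gas phase, with a barrier measured from the separated molecules. The climb comes out as a barrier of 4.5 kcal/mol in electronic energy above the separated molecules at ωB97M-V/def2-TZVP//B3LYP-D3(BJ)/def2-SVP in the gas phase. What does it cost to bend each partner into shape? Split by partner, the 2.1 kcal/mol of electronic energy to distort partner A, the 19.8 kcal/mol of electronic energy to distort partner B and the electronic interaction energy of -17.4 kcal/mol between them add up to the barrier of 4.5 kcal/mol in electronic energy above the separated molecules at B3LYP-D3(BJ)/def2-SVP in the gas phase.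

Where does the step end? It ends in `C[Si@@H]([SiH2]C1CC1)Sc1ccccc1`, with a -39.5 kcal/mol reaction energy in electronic energy between the separate, relaxed molecules of the two sides at ωB97M-V/def2-TZVP//B3LYP-D3(BJ)/def2-SVP in the gas phase.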